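Which bonds change in `COc1ccc([C:1]#[N+:2][CH2-:6])cc1.CS[C:9]#[CH:4]>>COc1ccc([C:1]2=[N:2][CH2:6][C:9](SC)=[CH:4]2)cc1`, and how far does the barrier of this step depend on the calculation behind it?

Two bonds have to be made, C1-C4 and C6-C9, and none has to be broken outright; C4-C9 is a triple bond in the alkyne and a double bond in the product. As drawn, from left to right, this step is a 1,3-dipolar cycloaddition of a nitrile ylide to an alkyne.

Take the ylide on the left. Its chain of three reacting atoms runs C1, N2, C6. C1 carries the para-methoxyphenyl group, N2 bears the formal positive charge, and C6 is a methylene end with the formal negative charge. The aryl ring is the one ring in the reactants, and its methoxy group stands outside the bonds that change.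

Now the alkyne. It is a terminal alkyne whose two reacting atoms differ: C4 carries one hydrogen, and C9 carries the sulfur of a methylthio group. The labels pair the ends of the two molecules. C1, with its aryl group, meets the hydrogen-bearing C4, and that contact is the new bond C1-C4. The methylene end C6 meets the sulfur-bearing C9, and that contact is the new bond C6-C9.

The product holds a new five-membered ring of C1, N2, C6, C9 and C4. In it C1 bears the aryl group and a double bond to nitrogen, C6 its two hydrogens, C9 the methylthio group and C4 its hydrogen, and every atom of the ring is formally neutral.

The geometries come from B3LYP-D3(BJ)/def2-SVP; the barriers, electronic energies in the gas phase, count from the separated molecules. From B3LYP-D3(BJ)/def2-SVP to B3LYP-D3(BJ)/def2-TZVP this step's barrier goes from 2.0 kcal/mol to 3.5 kcal/mol: by +1.5 kcal/mol. The 31 steps of its class computed alike show +1.6 kcal/mol in the median for that change, eight of ten between +1.5 kcal/mol and +2.2 kcal/mol: this step lies at the lower edge of that span. In eight of ten or more of these steps the class's median, added to the barrier at B3LYP-D3(BJ)/def2-SVP, gave the barrier at B3LYP-D3(BJ)/def2-TZVP to within 0.6 kcal/mol: on a next step of the class computed alike allow for that much. For this step the sum is 3.6 kcal/mol and the barrier at B3LYP-D3(BJ)/def2-TZVP 3.5 kcal/mol: 0.1 kcal/mol apart, within the allowance; taken as it is, the barrier at B3LYP-D3(BJ)/def2-SVP misses that at B3LYP-D3(BJ)/def2-TZVP by 1.5 kcal/mol; this step is one of the 31 steps counted.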